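Student: When someone quotes "the barrier" for this step, which number do they mean?

Tutor: Start with the groups on the reacting atoms, as drawn in `CC[CH:1]=[N+:6]=[N-:4].C/[N:8]=[CH:5]/CC(F)(F)F>>CC[C@H:1]1[N:6]=[N:4][N:8](C)[C@@H:5]1CC(F)(F)F`. C1, the diazo carbon, carries an ethyl group and one hydrogen, and N6 and N4 complete the diazo unit. C5, the imine carbon, carries a trifluoroethyl group, and N8 carries a methyl group. C1-C5 and N4-N8 are the two new bonds, and they close a ring of five atoms: C1, N6, N4, N8 and C5. C1-N6 and C5-N8 each drop to a single bond. The step drawn here, read from left to right, is a 1,3-dipolar cycloaddition of a diazo compound to an imine.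

One saddle point stands between these two ends of the path. How high is it? In which kind of energy, and from which starting point?

Let us fix a convention: barriers are counted from the separated molecules; unless something else is named they are given in electronic energy, in the gas phase, at ωB97M-V/def2-TZVP//B3LYP-D3(BJ)/def2-SVP. On that convention, the step faces a 16.8 kcal/mol barrier in electronic energy above the separated molecules at ωB97M-V/def2-TZVP//B3LYP-D3(BJ)/def2-SVP in the gas phase. Now walk through the kinds of energy, keeping the same saddle point and the same partners. The next kind brings an 18.3 kcal/mol barrier in electronic energy with zero-point energy above the separated molecules at ωB97M-V/def2-TZVP//B3LYP-D3(BJ)/def2-SVP in the gas phase. Enthalpy comes next, with a 17.6 kcal/mol barrier in enthalpy above the separated molecules at ωB97M-V/def2-TZVP//B3LYP-D3(BJ)/def2-SVP in the gas phase. Free energy comes after that, with a 31.4 kcal/mol barrier in free energy (harmonic, 1 atm) above the separated molecules at ωB97M-V/def2-TZVP//B3LYP-D3(BJ)/def2-SVP in the gas phase.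

What about the soft vibrations? The treatment of low modes after Grimme gives each vibration an entropy between that of a harmonic oscillator and that of a free rotor, closer to the rotor the softer the vibration, while zero-point energy and enthalpy stay harmonic. This treatment brings a 32.0 kcal/mol barrier in free energy (low modes after Grimme, 1 atm) above the separated molecules at ωB97M-V/def2-TZVP//B3LYP-D3(BJ)/def2-SVP in the gas phase. The other standard state brings a 29.5 kcal/mol barrier in free energy (harmonic, 1 M) above the separated molecules at ωB97M-V/def2-TZVP//B3LYP-D3(BJ)/def2-SVP in the gas phase. With the soft vibrations treated as above, the step then has a 30.1 kcal/mol barrier in free energy (low modes after Grimme, 1 M) above the separated molecules at ωB97M-V/def2-TZVP//B3LYP-D3(BJ)/def2-SVP in the gas phase.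

And the starting point? The step also shows a 20.5 kcal/mol barrier in electronic energy above the complex of the two partners at ωB97M-V/def2-TZVP//B3LYP-D3(BJ)/def2-SVP in the gas phase. Its free-energy counterpart is a 24.4 kcal/mol barrier in free energy (harmonic, 1 atm) above the complex of the two partners at ωB97M-V/def2-TZVP//B3LYP-D3(BJ)/def2-SVP in the gas phase. At the lower level used for the geometries, counted from the complex of the two partners the barrier in electronic energy at B3LYP-D3(BJ)/def2-SVP in the gas phase is 5.7 kcal/mol higher than counted from the separated molecules. Keep basis-set superposition in mind: with a double-zeta basis, partners that sit close use each other's basis functions, so the complex and the saddle point both come out a few kcal/mol too low relative to the separated molecules.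

Where does the step lead? The path has a reaction energy of -23.5 kcal/mol in electronic energy between the minima at the two ends of the path at B3LYP-D3(BJ)/def2-SVP in the gas phase. It has a reaction energy of -27.2 kcal/mol in electronic energy between the minima at the two ends of the path at ωB97M-V/def2-TZVP//B3LYP-D3(BJ)/def2-SVP in the gas phase.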